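Look at the reactant, `C1N[C:3]12C[O:9][CH2:2]2`, and start with what sits around the reacting atoms. C3 is a spiro carbon: it belongs to a three-membered ring that holds a nitrogen and also to a four-membered ring that holds O9. C2 is a methylene carbon of that four-membered ring, bonded to C3 on one side and to O9 on the other, and H2 is one of its hydrogens. What does C3 carry besides ring bonds? Nothing; all four of its bonds go to ring atoms.

Now read the product, `C1N[C@H:3]1C[O+:9]=[CH-:2]`. The three-membered ring with the nitrogen is still there. The four-membered ring is gone. C3-C2 breaks, C2-H2 breaks, and C3-H2 forms, so the hydrogen ends up on the carbon next door while the carbon it left is cut loose from C3. As drawn, C2 keeps one hydrogen and a formal negative charge, O9 bears a formal positive charge, and C2-O9 rises to a double bond. Which atoms make up the ring at the saddle point? C3, C2 and H2, three atoms; O9 stands outside it, and so does the changing bond C2-O9.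

You now have the step. How high is its barrier, and how does that number depend on the level named beside it? A convention comes before any energy: barriers are counted from the minimum at the reactant end of the path; unless something else is named they are given in electronic energy, in the gas phase, at B3LYP-D3(BJ)/def2-SVP. The geometries of the saddle point and of both minima come from that level; the other levels are single points on them.

For the geometry's own level, the calculation finds a barrier of 84.9 kcal/mol in electronic energy above the minimum at the reactant end of the path at B3LYP-D3(BJ)/def2-SVP in the gas phase. What lies at the far end of the path? There you find a reaction energy in electronic energy between the minima at the two ends of the path at B3LYP-D3(BJ)/def2-SVP in the gas phase that comes to 46.9 kcal/mol.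

Next, take away the dispersion term and keep the basis set. You then get a barrier of 85.1 kcal/mol in electronic energy above the minimum at the reactant end of the path at B3LYP/def2-SVP//B3LYP-D3(BJ)/def2-SVP in the gas phase. As for the shift, set against B3LYP-D3(BJ)/def2-SVP, B3LYP/def2-SVP//B3LYP-D3(BJ)/def2-SVP moves the barrier, counted from the minimum at the reactant end of the path, by 0.2 kcal/mol, which counts as about the same, both in electronic energy in the gas phase. The product end has a reaction energy in electronic energy between the minima at the two ends of the path at B3LYP/def2-SVP//B3LYP-D3(BJ)/def2-SVP in the gas phase that comes to 46.5 kcal/mol.

The remaining level differs in both parts of its name. Here the computed result is a barrier of 86.7 kcal/mol in electronic energy above the minimum at the reactant end of the path at ωB97M-V/def2-TZVP//B3LYP-D3(BJ)/def2-SVP in the gas phase. Along with it comes a reaction energy in electronic energy between the minima at the two ends of the path at ωB97M-V/def2-TZVP//B3LYP-D3(BJ)/def2-SVP in the gas phase that comes to 46.0 kcal/mol. And the shift of the barrier? Set against B3LYP-D3(BJ)/def2-SVP, ωB97M-V/def2-TZVP//B3LYP-D3(BJ)/def2-SVP raises the barrier, counted from the minimum at the reactant end of the path, by 1.7 kcal/mol, both in electronic energy in the gas phase.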